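`C[Si:9](C)(C)[C:5](c1cccc(C#N)c1)=[O:7]>>C[Si:9](C)(C)[O:7][C:5]c1cccc(C#N)c1`

`C[Si:9](C)(C)[C:5](c1ccco1)=[O:7]>>C[Si:9](C)(C)[O:7][C:5]c1ccco1`

Read from left to right, both reactions drawn here are of one class: each is a 1,2-shift of silicon from carbon to oxygen in an acylsilane.

The single change between the two structures is the ring on C5: the 3-cyanophenyl member has a benzene ring bearing a cyano group, the 2-furyl member a furan ring. Everything else in the drawings is common to both. Each reactant is an acylsilane: C5 is the carbonyl carbon, double-bonded to O7 and single-bonded to Si9, and Si9 carries three methyl groups.

The bond changes are identical in both reactions. Si9-O7 forms, Si9-C5 breaks, and C5-O7 drops to a single bond.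

The changed group sits directly on C5, an atom that loses its bond to Si9, and stays attached there across the drawn step. In the 3-cyanophenyl member, C5 is joined to a six-membered ring, with the cyano group meta to that attachment, further off from the reacting atoms. In the 2-furyl member, C5 is joined to a five-membered ring at the carbon next to the ring oxygen.

Each product is a siloxycarbene: C5 has two bonds, one to O7 and one to its ring, and O7 links C5 to Si9.

Both members' barriers are counted from the reactant at its lowest located minimum; the kind of energy and the medium stay the same throughout: electronic energy, in the gas phase; at 1.0 kcal/mol or less a gap counts as too close to call; the geometries come from B3LYP-D3(BJ)/def2-SVP for both levels.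

The 3-cyanophenyl member's barrier stands at 34.0 kcal/mol and the 2-furyl member's at 35.1 kcal/mol at B3LYP/def2-SVP; the 3-cyanophenyl member's is the lower by 1.1 kcal/mol.

At B3LYP-D3(BJ)/def2-SVP the barrier is 36.2 kcal/mol for the 3-cyanophenyl member and 36.5 kcal/mol for the 2-furyl member; at 0.3 kcal/mol apart the two are too close to call.

With the change of level the 3-cyanophenyl member's barrier moves by +2.2 kcal/mol and the 2-furyl member's by +1.4 kcal/mol: the gap (the 2-furyl member's barrier less the 3-cyanophenyl member's) goes from +1.1 kcal/mol to +0.3 kcal/mol and so moves by 0.8 kcal/mol.

With 98 pairs of 80 reactions of this class counted, by size, the median move is 1.6 kcal/mol for a barrier and 0.3 kcal/mol for a gap, and eight gaps of ten move by 0.5 kcal/mol or less; counted over the 61 pairs whose gap is called at B3LYP/def2-SVP: the same order at B3LYP-D3(BJ)/def2-SVP in 56, the other order in none, too close to call in 5; this pair is among those counted.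

If a further pair of this class is in question, the gap at B3LYP/def2-SVP stands for the gap at B3LYP-D3(BJ)/def2-SVP, give or take 0.5 kcal/mol in eight cases of ten; the barriers themselves move at least twice as far: 1.6 kcal/mol in the median against 0.3 kcal/mol; how true either level is lies outside these numbers.

This pair's own move of the gap, 0.8 kcal/mol, lies beyond the 0.5 kcal/mol that covers eight cases of ten; and the order that is called at B3LYP/def2-SVP cannot be called at B3LYP-D3(BJ)/def2-SVP.

How often such an estimate holds was counted on some computed cases of the class; for further cases it may hold less often.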